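Look at the starting material with me. In `C[C:4](C)(C)[N+:5](N[O-:7])=[O:3]` the tert-butyl carbon C4 is bonded to the positively charged nitrogen N5. That nitrogen carries the doubly bonded oxygen O3 and a second nitrogen, which holds one hydrogen and the negatively charged oxygen O7. Now look at the product, `C[C:4](C)(C)[O:7]N[N:5]=[O:3]`. Where does C4 sit now? On O7. So reading one drawing against the other, C4-N5 breaks and C4-O7 forms, and the formal charges on N5 and O7 are gone. Count the atoms that take part: C4, N5, the nitrogen between, and O7. At the transition state the reacting atoms form a ring of four atoms.

How high is the barrier of such a shift? Before you look at the case itself, you can lean on related reactions. What do the members share?

What makes these reactions one class: C4-O7 forms, C4-N5 breaks, and N5-O3 changes its bond order; one reactant molecule; the RGD1 data set, computed anew at B3LYP-D3(BJ)/def2-SVP. Nothing else is shared by rule. The numbers of the class are counted over the 47 reactions of this class from the RGD1 data set that we have computed anew, each with a path of our own that joins its two ends.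

For what comes next you need a convention: energies are given in electronic energy at ωB97M-V/def2-TZVP//B3LYP-D3(BJ)/def2-SVP in the gas phase, unless something else is named, and a barrier is counted from the minimum at the reactant end of the path. How close does the card come when it is tried on its own members? The test yields a mean absolute error of 8.0 kcal/mol for the card's own estimate of the barrier in electronic energy (the median of the other members), each member left out in turn. Keep that figure beside you while we go on.

Now the anchor. The card has a median barrier of the class of 27.2 kcal/mol in electronic energy above the minimum at the reactant end of the path. How wide is the spread around it? At one end stands a 10th-percentile barrier of the class of 18.2 kcal/mol, and at the other end a 90th-percentile barrier of the class of 35.3 kcal/mol. Remember what a median is: a figure of the collection, and it is not this reaction's barrier.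

What does the card say for our tert-butyl compound, and how did that go? Here is the outcome: the class card's estimate of 26.9 kcal/mol for the barrier in electronic energy above the minimum at the reactant end of the path at ωB97M-V/def2-TZVP//B3LYP-D3(BJ)/def2-SVP in the gas phase, made without this reaction, came out 20.2 kcal/mol too low.

The number it was held against is the reaction's own, and the calculation finds a 47.1 kcal/mol barrier in electronic energy above the minimum at the reactant end of the path at ωB97M-V/def2-TZVP//B3LYP-D3(BJ)/def2-SVP in the gas phase. And from one end of the path to the other? There you get a reaction energy of -12.7 kcal/mol in electronic energy between the minima at the two ends of the path at ωB97M-V/def2-TZVP//B3LYP-D3(BJ)/def2-SVP in the gas phase.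

Now the lengths. Which distances does the card hold for the breaking bond? It has a median C4-N5 length of 1.59 Å at the transition states of the class, set between a 10th-percentile C4-N5 length of 1.53 Å and a 90th-percentile C4-N5 length of 1.99 Å. What about our own saddle point? The optimised structure has 2.36 Å for C4-O7 and 2.43 Å for C4-N5 at the transition state. Against these, the class card's estimate of 1.59 Å for C4-N5 at the transition state, made without this reaction, came out 0.84 Å too short. For the other bond, the class card's estimate of 1.71 Å for C4-O7 at the transition state, made without this reaction, came out 0.65 Å too short.

One word on terms before we ask how far the two bonds have come: bond orders are Wiberg bond orders in the IAO basis, at B3LYP-D3(BJ)/def2-SVP. Which of the two has gone further? By that measure, C4-N5 is further along than C4-O7 at the transition state. And where on the path does the saddle point lie? In the calculation, the transition state is central.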